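Start from the drawing: `CC[C@@H](O)[CH2:7][CH2:3][OH:4]`. O4 is the oxygen of the primary alcohol and carries H4. C3 is the carbinol carbon and carries H3. C7 is the neighbouring methylene carbon and carries H7; on its other side sits the stereocentre with the secondary hydroxyl group and the ethyl group, neither of which takes part. The products are `CC[C@@H](O)[CH2:7][CH:3]=[O:4]` and `[H][H]`.

Bookkeeping of the bonds. O4-H4 breaks and C7-H7 breaks, and the two freed hydrogens join as H7-H4 forms. C7 would be left short of a hydrogen, so C3-H3 breaks and C7-H3 forms. C3-O4 rises to a double bond. The reacting atoms make a ring of six atoms at the saddle point.

What would one expect before seeing any number? The forecaster reasoned that the bonds to be broken are strong and localized, and it reasoned that the new bond between the two hydrogens would be only partly made at the top. It thought the hydroxyl and ethyl groups on the stereocentre would give no help, so a very costly step was expected. The forecaster pictured H3 roughly midway between C3 and C7. It reasoned that making the hydrogen molecule should pull the electrons out of the breaking bonds, so the contact between H4 and H7 should already be tightened. Of the two forming bonds, the one between the hydrogens was expected to be the more advanced.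

Now the geometry. The optimised saddle point has H7-H4 at 0.84 Å and C7-H3 at 1.83 Å and C7-H7 at 2.03 Å and C3-H3 at 1.16 Å and O4-H4 at 1.68 Å at the transition state. For reference, the finished molecules show H7-H4 measuring 0.76 Å at the product end of the path and C7-H3 measuring 1.11 Å. On the hydrogen molecule: the blind forecast of 1.00 Å for H7-H4 at the transition state came out 0.16 Å too long. The forecast of 1.40 Å for C7-H3 came out 0.43 Å too short.

How far has each bond come? A note on definitions: bond orders are Wiberg bond orders in the IAO basis and charges are IAO charges. In these terms H7-H4 has made 78% of its change in bond order at the transition state, while C7-H3 has made 16% of its change in bond order. For the pair of forming bonds, the blind forecast that H7-H4 would be further along than C7-H3 at the transition state holds: H7-H4 is further along than C7-H3 at the transition state. On the breaking side, O4-H4 has made 80% of its change in bond order at the transition state, and C3-H3 has made 22% of its change in bond order. As for the sequence, along the path C7-H3 lags behind H7-H4, and along the path C3-H3 lags behind O4-H4. Where does H4 stand in charge? The calculation assigns 0.34 e on H4 at the reactant end of the path and 0.08 e on H4 at the transition state.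

Last, the energies. Convention: what follows is electronic energy at B3LYP-D3(BJ)/def2-SVP in the gas phase wherever nothing else is named, with each barrier counted from the minimum at the reactant end of the path. The climb comes out as a barrier of 94.1 kcal/mol in electronic energy above the minimum at the reactant end of the path at B3LYP-D3(BJ)/def2-SVP in the gas phase. Regarding that height, the blind forecast of 104.0 kcal/mol for the barrier in electronic energy above the minimum at the reactant end of the path at B3LYP-D3(BJ)/def2-SVP in the gas phase came out 9.9 kcal/mol too high. The step ends with a 20.2 kcal/mol reaction energy in electronic energy between the minima at the two ends of the path at B3LYP-D3(BJ)/def2-SVP in the gas phase.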